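In `C[C:2](=O)[O:8]/[CH:7]=[CH:5]\[CH:4]=[N:3]\c1cccnc1>>C[C:2](=O)[N:3](c1cccnc1)/[CH:4]=[CH:5]\[CH:7]=[O:8]`, the bond N3-C2 has to be made and the bond O8-C2 has to be broken. As drawn, from left to right, this step is a 1,5-shift of an acyl group from oxygen to nitrogen. The reactant is an enol acetate: O8 links the acetyl carbon C2 to the vinyl carbon C7, and C7 is double-bonded to C5. A single bond joins C5 to C4, and C4 is double-bonded to the imine nitrogen N3. N3 bears a pyridine ring, attached through a ring carbon that is separated from the ring nitrogen by one further carbon. C2 carries a methyl group and a carbonyl oxygen, and it passes from O8 to N3 with both of them. The product is an amide in which N3 holds C2, C4 and the pyridine ring. Along the chain, C4-C5 rises to a double bond and C7-O8 rises to a double bond, while N3-C4 drops to a single bond and C5-C7 drops to a single bond. O8 ends as the oxygen of an aldehyde group at C7. Every barrier here is an electronic energy at B3LYP-D3(BJ)/def2-SVP; every barrier is taken from the reactant at its lowest located minimum; the structures are the gas-phase ones throughout, and a solvent model is laid on them in single-point calculations. This step's barrier is 13.4 kcal/mol in the gas phase and 12.9 kcal/mol in a conductor-like polarizable continuum model of acetonitrile; the shift with the change of medium is -0.5 kcal/mol. Looking at all 155 counted steps of this class, the barrier shifts by a median of -1.8 kcal/mol, in eight of ten steps by -2.9 kcal/mol to -0.5 kcal/mol; this step, itself counted, lies at the upper edge of that span. If a further step of this class is in question, the class's rule gives that step's barrier in the conductor-like model of acetonitrile as the one in the gas phase less 1.8 kcal/mol; the margin that goes with the estimate is 1.3 kcal/mol, the span's greatest distance from the median; the margin speaks of the shift alone and leaves open whether the continuum model is right; the margin of this class is larger than half of its median shift (1.3 kcal/mol against 1.8 kcal/mol): in eight of ten counted steps the barrier shifts the same way, by -2.9 kcal/mol at one end and -0.5 kcal/mol at the other. Carried out on this step, the rule gives 13.4 kcal/mol less 1.8 kcal/mol, that is 11.6 kcal/mol, while the conductor-like model of acetonitrile gives 12.9 kcal/mol, and that leaves 1.3 kcal/mol, inside the margin; without the 1.8 kcal/mol of the rule the gap is 0.5 kcal/mol, the smaller of the two: here the 1.8 kcal/mol takes the estimate further off.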